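The bonds to sort out in `CCO[C@H:4]1[CH2:2][CH:8]=[N:1]1>>CCO/[CH:4]=[N:1]/[CH:8]=[CH2:2]` are four: C2-C4 breaks, C2-C8 rises to a double bond, N1-C4 rises to a double bond, and C8-N1 drops to a single bond. As drawn, from left to right, this step is a four-electron ring opening of a 1-azetine.

Read the two drawings side by side. On the left stands a four-membered ring with an ethoxy group on it. On the right that ring is gone and an open chain stands in its place. C4 keeps the ethoxy group and stays on N1, N1 stays on C8, and C2 is the methylene end of the chain, attached to C8. The double bond sits between N1 and C8 on the left. On the right N1 has its double bond to C4, and C8 has its double bond to C2. The ethyl part of the ethoxy group is a bystander as drawn. All the atoms in play are already linked in the ring, and the list holds no new bond between atoms that were apart.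

For the numbers that come now, energies are given in electronic energy at B3LYP-D3(BJ)/def2-SVP in the gas phase, unless something else is named, and a barrier is counted from the minimum at the reactant end of the path. For the bonds, by bond order is meant the Wiberg bond order in the IAO basis.

Take C2-C4, the one bond on the list that breaks, and watch it along the path. At 6% of the stretch of the path in which the bonds change the electronic energy at B3LYP-D3(BJ)/def2-SVP in the gas phase is 7.2 kcal/mol above the minimum at the reactant end of the path, with C2-C4 at 1.72 Å (bond order 0.88).

How high is the top of the climb? The calculation gives a barrier of 19.4 kcal/mol in electronic energy above the minimum at the reactant end of the path at B3LYP-D3(BJ)/def2-SVP in the gas phase. Recomputed on the same geometry, the climb comes out as a barrier of 22.1 kcal/mol in electronic energy above the minimum at the reactant end of the path at ωB97M-V/def2-TZVP//B3LYP-D3(BJ)/def2-SVP in the gas phase.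

Where does the transition state lie? The transition state comes at 42% of the stretch of the path in which the bonds change.

How far have the four bonds come at that saddle point? Judged by how far the bond changes have come, the transition state is central.

Does the path pause anywhere on the way across? The path runs in one stage.

Where does C2-C4 reach the middle of its change? C2-C4 reaches half of its change at 45% of the stretch of the path in which the bonds change.

Past the top, C2-C4 is the bond to look at again. At 74% of the stretch of the path in which the bonds change the electronic energy at B3LYP-D3(BJ)/def2-SVP in the gas phase is 7.8 kcal/mol above the minimum at the reactant end of the path, with C2-C4 at 2.30 Å (bond order 0.18). At 74% of that stretch the path is not yet at its end: the energy there lies 28.5 kcal/mol above the minimum at the product end of the path. The step comes out with a -20.7 kcal/mol reaction energy in electronic energy between the minima at the two ends of the path at B3LYP-D3(BJ)/def2-SVP in the gas phase.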